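What is the barrier of the step `CO[C:4]1=[C:6](C(F)(F)F)[CH2:9][N:1]=[N:7][CH2:8]1>>CO[C:4]([C:6](C(F)(F)F)=[CH2:9])=[CH2:8].[N:1]#[N:7]`, and how far does that number differ from one level of theory to another?

Let us begin with the bonds. C9-N1 and C8-N7 break. N7-N1 rises to a triple bond, C9-C6 rises to a double bond, C4-C8 rises to a double bond, and C6-C4 drops to a single bond. All of these bonds lie in the ring of the reactant, which has six atoms: C4, C6, C9, N1, N7 and C8. C4 carries the methoxy group, C6 carries the trifluoromethyl group, and the methylene carbons C8 and C9 each hold one nitrogen. On the right of the arrow stand the diene, with C8 and C9 as its methylene ends, and dinitrogen.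

The step drawn here, read from left to right, is a retro-Diels-Alder loss of dinitrogen from a 3,6-dihydropyridazine to a diene.

The saddle point of this step and the minima on both sides were optimised at B3LYP-D3(BJ)/def2-SVP in the gas phase. Every other level in this answer is a single point on those same structures. Three questions are open. How high is the saddle point at the level of the optimisation? What does each other level give for it? And how far does each of those values lie from the value at the level of the optimisation?

We need one convention for the energies: unless something else is named, an energy here is an electronic energy at B3LYP-D3(BJ)/def2-SVP in the gas phase, and a barrier is counted from the reactant at its lowest located minimum. The step faces a 10.4 kcal/mol barrier in electronic energy above the reactant at its lowest located minimum at B3LYP-D3(BJ)/def2-SVP in the gas phase.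

Now for the single points on those structures. The first gives a 9.7 kcal/mol barrier in electronic energy above the reactant at its lowest located minimum at B3LYP-D3(BJ)/6-31G(d)//B3LYP-D3(BJ)/def2-SVP in the gas phase. A second returns an 11.4 kcal/mol barrier in electronic energy above the reactant at its lowest located minimum at PBE0-D3(BJ)/def2-TZVP//B3LYP-D3(BJ)/def2-SVP in the gas phase. The third comes to an 11.1 kcal/mol barrier in electronic energy above the reactant at its lowest located minimum at M06-2X/def2-TZVP//B3LYP-D3(BJ)/def2-SVP in the gas phase. The fourth yields a 12.8 kcal/mol barrier in electronic energy above the reactant at its lowest located minimum at ωB97X-D/def2-TZVP//B3LYP-D3(BJ)/def2-SVP in the gas phase. The fifth gives a 13.2 kcal/mol barrier in electronic energy above the reactant at its lowest located minimum at ωB97X-D/6-311+G(d,p)//B3LYP-D3(BJ)/def2-SVP in the gas phase.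

A further question concerns the two sides of the arrow: how far apart in energy do they lie? Going from `COC1=C(C(F)(F)F)CN=NC1` to `C=C(OC)C(=C)C(F)(F)F` and `N#N`, the step has a reaction energy of -33.7 kcal/mol in electronic energy between the separate, relaxed molecules of the two sides at B3LYP-D3(BJ)/def2-SVP in the gas phase. The single points, in the same order, begin with a reaction energy of -32.3 kcal/mol in electronic energy between the separate, relaxed molecules of the two sides at B3LYP-D3(BJ)/6-31G(d)//B3LYP-D3(BJ)/def2-SVP in the gas phase. Then comes a reaction energy of -31.3 kcal/mol in electronic energy between the separate, relaxed molecules of the two sides at PBE0-D3(BJ)/def2-TZVP//B3LYP-D3(BJ)/def2-SVP in the gas phase. The third stands at a reaction energy of -42.2 kcal/mol in electronic energy between the separate, relaxed molecules of the two sides at M06-2X/def2-TZVP//B3LYP-D3(BJ)/def2-SVP in the gas phase. The fourth is a reaction energy of -38.4 kcal/mol in electronic energy between the separate, relaxed molecules of the two sides at ωB97X-D/def2-TZVP//B3LYP-D3(BJ)/def2-SVP in the gas phase. The fifth is a reaction energy of -36.7 kcal/mol in electronic energy between the separate, relaxed molecules of the two sides at ωB97X-D/6-311+G(d,p)//B3LYP-D3(BJ)/def2-SVP in the gas phase.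

That leaves the third question, which concerns the barrier alone. Each single point now goes beside the level of the optimisation, in the order used above.

To start, going from B3LYP-D3(BJ)/def2-SVP to B3LYP-D3(BJ)/6-31G(d)//B3LYP-D3(BJ)/def2-SVP, in electronic energy in the gas phase, moves the barrier, counted from the reactant at its lowest located minimum, by 0.7 kcal/mol, which counts as about the same. Next, going from B3LYP-D3(BJ)/def2-SVP to PBE0-D3(BJ)/def2-TZVP//B3LYP-D3(BJ)/def2-SVP, in electronic energy in the gas phase, moves the barrier, counted from the reactant at its lowest located minimum, by 1.0 kcal/mol, which counts as about the same. Then, going from B3LYP-D3(BJ)/def2-SVP to M06-2X/def2-TZVP//B3LYP-D3(BJ)/def2-SVP, in electronic energy in the gas phase, moves the barrier, counted from the reactant at its lowest located minimum, by 0.7 kcal/mol, which counts as about the same. For the fourth single point, going from B3LYP-D3(BJ)/def2-SVP to ωB97X-D/def2-TZVP//B3LYP-D3(BJ)/def2-SVP, in electronic energy in the gas phase, raises the barrier, counted from the reactant at its lowest located minimum, by 2.4 kcal/mol. Finally, going from B3LYP-D3(BJ)/def2-SVP to ωB97X-D/6-311+G(d,p)//B3LYP-D3(BJ)/def2-SVP, in electronic energy in the gas phase, raises the barrier, counted from the reactant at its lowest located minimum, by 2.8 kcal/mol.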